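`CC(=O)[CH:9]=[N+:7]=[N-:6].C[C:2](C)=[CH:4]C1CC1`

The ring in which the bonds change holds the reacting atoms C9, N7, N6, C4 and C2, five atoms at the saddle point of this step: `CC(=O)[CH:9]=[N+:7]=[N-:6].C[C:2](C)=[CH:4]C1CC1>>CC(=O)[C@H:9]1[N:7]=[N:6][C@H:4](C2CC2)[C:2]1(C)C`. As drawn, from left to right, this step is a 1,3-dipolar cycloaddition of a diazo compound to an alkene. C9 carries the carbonyl group and a hydrogen; it is bonded to N7, and N7 is bonded to the terminal nitrogen N6. On the alkene, C2 bears two methyl groups, while C4 bears a hydrogen and the cyclopropyl group. The drawing joins C9 to C2 and N6 to C4, so C9-C2 and N6-C4 are the two new bonds. C2-C4 drops to a single bond, and C9-N7 drops to a single bond. In the product the carbonyl group remains on C9, the cyclopropyl group on C4 and both methyl groups on C2. The saddle point is s-trans: the oxygen of the carbonyl group on C9 lies on the side of its bond to C9 away from the double bond C9-N7.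

The saddle point and the minima on both sides were optimised at B3LYP-D3(BJ)/def2-SVP, and each other level is a single point on those geometries. How high is the barrier at the level of the geometries? What is the reaction energy there? And how far do these numbers differ at the other levels? Unless something else is named, barriers are counted from the separated molecules and given in electronic energy, in the gas phase, at B3LYP-D3(BJ)/def2-SVP. The optimised structures give a barrier that comes to 17.8 kcal/mol in electronic energy above the separated molecules at B3LYP-D3(BJ)/def2-SVP in the gas phase. For the whole step the calculation has a -23.3 kcal/mol reaction energy in electronic energy between the separate, relaxed molecules of the two sides at B3LYP-D3(BJ)/def2-SVP in the gas phase.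

The next single point on these structures uses PBE0-D3(BJ)/def2-SVP. Its energies yield a barrier that comes to 17.6 kcal/mol in electronic energy above the separated molecules at PBE0-D3(BJ)/def2-SVP//B3LYP-D3(BJ)/def2-SVP in the gas phase. The whole step comes out with a -31.1 kcal/mol reaction energy in electronic energy between the separate, relaxed molecules of the two sides at PBE0-D3(BJ)/def2-SVP//B3LYP-D3(BJ)/def2-SVP in the gas phase. From B3LYP-D3(BJ)/def2-SVP to PBE0-D3(BJ)/def2-SVP//B3LYP-D3(BJ)/def2-SVP the barrier, counted from the separated molecules, moves by 0.2 kcal/mol: the two values count as about the same; both barriers are in electronic energy in the gas phase.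

The remaining single point uses M06-2X/def2-TZVP. For the saddle point the computed energies yield a barrier that comes to 24.5 kcal/mol in electronic energy above the separated molecules at M06-2X/def2-TZVP//B3LYP-D3(BJ)/def2-SVP in the gas phase. Across the whole step there is a -25.7 kcal/mol reaction energy in electronic energy between the separate, relaxed molecules of the two sides at M06-2X/def2-TZVP//B3LYP-D3(BJ)/def2-SVP in the gas phase. From B3LYP-D3(BJ)/def2-SVP to M06-2X/def2-TZVP//B3LYP-D3(BJ)/def2-SVP the barrier, counted from the separated molecules, rises by 6.7 kcal/mol; both barriers are in electronic energy in the gas phase.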